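What sits on the reacting atoms? The 2-furyl member is drawn as `C=C/[CH:2]=[CH:5]\[CH:1]=[CH:6]/[CH2:3]c1ccco1>>C=C[CH2:2]/[CH:5]=[CH:1]\[CH:6]=[CH:3]\c1ccco1`, and the cyclobutyl member as `C=C/[CH:2]=[CH:5]\[CH:1]=[CH:6]/[CH2:3]C1CCC1>>C=C[CH2:2]/[CH:5]=[CH:1]\[CH:6]=[CH:3]\C1CCC1`. In both, C3 carries H3, a second hydrogen and the ring group, while C2 at the other end of the chain carries a vinyl group.

Which bonds change? H3-C3 breaks and H3-C2 forms. Along the chain between them, C3-C6 rises to a double bond, C6-C1 drops to a single bond, C1-C5 rises to a double bond and C5-C2 drops to a single bond.

What differs between the two? The group on C3, and nothing else. That carbon loses a bond in the step, so the change stands directly on a reacting atom. The 2-furyl group is a five-membered ring with one oxygen atom, joined through the carbon next to that oxygen. The cyclobutyl group is a saturated ring of four carbon atoms.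

What might this change do? The forecaster reasoned that the pi system of the 2-furyl ring would overlap with the forming p orbital on C3. It expected the ring to weaken the breaking bond in the reactant. The forecaster pictured a delocalized transition state that the ring should stabilize by extending conjugation. The same conjugation should remain in the product, and the forecaster reasoned that a more downhill step would drag the barrier with it. The forecaster judged that a cyclobutyl group would offer none of this. The forecaster concluded that the 2-furyl member would have the lower barrier, and that the gap would come from that conjugation.

Unless the sentence names something else, read every energy as electronic energy at ωB97M-V/def2-TZVP on geometries from B3LYP-D3(BJ)/def2-SVP in the gas phase and every barrier as measured from the reactant at its lowest located minimum. The blind forecast that the 2-furyl member would have the lower barrier holds: the barrier in electronic energy above the reactant at its lowest located minimum at ωB97M-V/def2-TZVP//B3LYP-D3(BJ)/def2-SVP in the gas phase for the 2-furyl member, 39.1 kcal/mol, is lower than that for the cyclobutyl member, 41.9 kcal/mol. On the size of the gap, the blind forecast of 4.0 kcal/mol for the gap by which the 2-furyl member would lie below the other, both barriers taken in electronic energy above the reactant at its lowest located minimum at ωB97M-V/def2-TZVP//B3LYP-D3(BJ)/def2-SVP in the gas phase, came out 1.2 kcal/mol too large, which counts as a hit.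

What does the swap of groups do to the barrier? In the calculation, the barrier in electronic energy above the reactant at its lowest located minimum at ωB97M-V/def2-TZVP//B3LYP-D3(BJ)/def2-SVP in the gas phase of the 2-furyl member lies 2.8 kcal/mol below that of the cyclobutyl member.

What do the two saddle points look like? By bond order is meant the Wiberg bond order in the IAO basis, by charge the IAO charge, at B3LYP-D3(BJ)/def2-SVP. Along the path, the transition state is central in both members. The migrating hydrogen comes next, with its two bonds: the two members are about the same in the mean share of their change in bond order that the two forming and breaking bonds have made, the charge on H3, the charge on C2 and the synchronicity, all at the transition state. C3, the atom that carries the varied group, comes to -0.21 e on C3 at the transition state of the 2-furyl member, beside -0.19 e on C3 at the transition state of the cyclobutyl member.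

Where does the step end? The reaction energy in electronic energy between the reactant and the product, each at its lowest located minimum at ωB97M-V/def2-TZVP//B3LYP-D3(BJ)/def2-SVP in the gas phase for the cyclobutyl member, 2.6 kcal/mol, is higher than that for the 2-furyl member, -0.9 kcal/mol.

One comparison of barriers remains, from the level of the geometries. The barrier in electronic energy above the reactant at its lowest located minimum at B3LYP-D3(BJ)/def2-SVP in the gas phase for the 2-furyl member, 35.2 kcal/mol, is lower than that for the cyclobutyl member, 39.7 kcal/mol.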